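Let us begin with what the forecaster had in front of it: the structures and the bonds that change, and no number of the calculation. We write the step on the board: `O1[C@]2(C=C[C@@H]3[C@@]4([C@H]1OC(=O)[C@]3(CCC4)C)[C@H]2/[CH:2]=[C:3](/[O:1][CH2:9][CH:7]=[CH2:6])c1ccoc1)C>>[C@]12(C)[C@@H]3C=C[C@]4([C@H]([C@H:2]([C:3](c5cocc5)=[O:1])[CH2:6][CH:7]=[CH2:9])[C@]3(CCC2)[C@@H](OC1=O)O4)C`. What happens here is a Claisen rearrangement of an allyl enol ether.

In the reactant O1 is bonded to C3 and to C9. C3 is double-bonded to C2 and carries the furan ring, and C7 is double-bonded to C6. On its other side C2 is bonded to a ring carbon of the polycyclic cage. Reading across to the product, the new bond C6-C2 forms and C9-O1 breaks. C3-C2 becomes a single bond and O1-C3 turns into a double bond. In the allyl part, C7-C9 becomes a double bond and C6-C7 becomes a single bond.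

What can be reasoned from that alone? The forecaster reasoned from the intrinsic barrier of the unsubstituted parent. It expected the furan on C3 to lower that barrier, because an electron-rich aryl group there should stabilise a polarised transition state. The forecaster argued that the cage carbon on C2 would work against this, because the incoming C6 should have to approach a hindered face. The forecaster expected the cost of organising the chain near the cage and of twisting the furan out of conjugation to offset part of the electronic gain. The forecaster concluded that the gain would be the larger of the two.

For the geometry, the forecaster reasoned that bond breaking would run ahead of bond making. It expected C9-O1 to be stretched a little more than in the parent because of the donor substituent. It expected C6-C2 to remain long because the hindrance at C2 should keep it from being shorter.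

Now we turn to the energies. For these, the zero is the starting minimum, with gas-phase electronic energy. Behind energies and coordinates stands OrbMol v2, a neural network potential. For this step the computation returns a barrier of 32.7 kcal/mol. The blind guess of 27.0 kcal/mol for the barrier proved 5.7 kcal/mol too low. For the step as a whole we have a -18.4 kcal/mol reaction energy from one end of the path to the other. A single initial conformer underlies the barrier.

Next we look at the bonds themselves. GFN2-xTB supplied the bond orders, of Wiberg's kind. The two bonds drawn as changing show a bond order of 0.34 for C6-C2 in the transition structure and a bond order of 0.44 for C9-O1. In the part that holds the oxygen, the computed structure has a bond order of 1.42 for C3-C2 and a bond order of 1.38 for O1-C3. In the allyl part we find a bond order of 1.39 for C7-C9 and a bond order of 1.53 for C6-C7.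

That leaves the lengths on the board. The carbon-oxygen bond that breaks has C9-O1 measuring 1.43 Å in the path's first minimum, against a C9-O1 distance of 1.90 Å at the transition state. The forecast of 1.97 Å for C9-O1 lay 0.07 Å too long. The carbon-carbon bond that forms has C6-C2 at 1.54 Å at the path's end, against a C6-C2 distance of 2.22 Å at the saddle. The forecast of 2.30 Å for C6-C2 ended up 0.08 Å too long. The potential was trained to match ωB97M-V/def2-TZVPD. To agree with DFT on like steps, the energy of the saddle point was lowered by three tenths of a kcal/mol.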